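`Fc1c(F)c(F)c([C:8]#[C:3][CH2:6][B:1]2OCCO2)c(F)c1F.[CH2:2]=[O:4]>>Fc1c(F)c(F)c([C:8](=[C:3]=[CH2:6])[CH2:2][O:4][B:1]2OCCO2)c(F)c1F`

`CC(=O)OC[C:8]#[C:3][CH2:6][B:1]1OCCO1.[CH2:2]=[O:4]>>CC(=O)OC[C:8](=[C:3]=[CH2:6])[CH2:2][O:4][B:1]1OCCO1`

One class holds both reactions shown: taken from left to right as drawn, either one is a propargylboration of an aldehyde, in which the far end of the triple bond takes the carbonyl carbon over a ring of six.

The pentafluorophenyl member and the acetoxymethyl member differ in one group, the one on C8: a pentafluorophenyl ring in the pentafluorophenyl member, an acetoxymethyl group in the acetoxymethyl member. On the left-hand side of each reaction stand two molecules. One is formaldehyde, with C2 double-bonded to O4. The other is a boron compound in which C8 and C3 are joined by a triple bond, C3 is joined to the methylene carbon C6, and C6 carries the boron atom B1. On the right-hand side of each reaction stands one molecule. Two bonds are new in it: C8-C2 forms and B1-O4 forms. One bond is gone: C6-B1 breaks. The drawn order changes as well: C8-C3 drops to a double bond, C3-C6 rises to a double bond, and O4-C2 drops to a single bond. C8, C3 and C6 now make up an allene with C6 as its methylene end, and a chain through C2 and O4 links C8 to B1. On both sides the changed group stands directly on C8, an atom whose bonds change. In the pentafluorophenyl member a ring carbon is the atom attached to C8. In the acetoxymethyl member a methylene carbon is attached to C8, and the acetate oxygen stands on that methylene carbon, one atom off from C8.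

The reaction energies compared are electronic ones, for the gas phase; either member's reaction energy is a difference between the separate, relaxed molecules of the two sides: right-hand side less left-hand side; the structures of reactants and products were optimised once, at B3LYP-D3(BJ)/def2-SVP, and both levels use them; reaction energies are ranked with their signs, the more negative being the lower, and not ranked at 1.0 kcal/mol or less apart.

For the reaction energy at B3LYP-D3(BJ)/def2-SVP the calculation returns -48.7 kcal/mol for the pentafluorophenyl member and -55.9 kcal/mol for the acetoxymethyl member: a difference of 7.2 kcal/mol, and the acetoxymethyl member lies lower.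

At ωB97M-V/def2-TZVP, -45.1 kcal/mol is computed as the reaction energy of the pentafluorophenyl member, -50.3 kcal/mol as that of the acetoxymethyl member: a difference of 5.2 kcal/mol, and the acetoxymethyl member lies lower.

Subtracting the pentafluorophenyl member's reaction energy from the acetoxymethyl member's gives the energy of a formal exchange: the acetoxymethyl member's reaction forwards, the pentafluorophenyl member's backwards.

Between B3LYP-D3(BJ)/def2-SVP and ωB97M-V/def2-TZVP the shifts in reaction energy are +3.6 kcal/mol for the pentafluorophenyl member, +5.6 kcal/mol for the acetoxymethyl member; with its sign, the difference is -7.2 kcal/mol before and -5.2 kcal/mol after the change, 2.0 kcal/mol apart.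

For 37 counted pairs from 41 reactions of the class, the median sizes are 3.8 kcal/mol for the shift of a reaction energy and 0.5 kcal/mol for the change of a difference; in eight pairs out of ten the change stays at 1.5 kcal/mol or less; a lower member can be named at B3LYP-D3(BJ)/def2-SVP in 26 pairs: at ωB97M-V/def2-TZVP the same member is lower in 24, the other in none, and the call is too close in 2; this pair was itself counted for the class.

Looking ahead to the next pair of this class, carry the difference at B3LYP-D3(BJ)/def2-SVP over unchanged; eight times out of ten the difference at ωB97M-V/def2-TZVP lies within 1.5 kcal/mol of that; of the 26 ranked pairs the ranking survives in 24; one reaction energy alone shifts by 3.8 kcal/mol in the median, at least double the 0.5 kcal/mol of a difference; agreement between the two settings is counted; the accuracy of either level is a separate matter.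

This pair's own difference changes by 2.0 kcal/mol between the two settings, outside the rule's 1.5 kcal/mol; the acetoxymethyl member stays the lower member, at B3LYP-D3(BJ)/def2-SVP and at ωB97M-V/def2-TZVP.

How often such an estimate holds was counted on some computed cases of the class; for further cases it may hold less often.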